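What can be read off the drawings before any number is asked for? The first partner, `C[NH:6][OH:7]`, has a nitrogen, N6, that bears a methyl group, one hydrogen and the hydroxyl oxygen O7, which in turn holds H7. The second partner, `CC[C:4]#[N:9]`, has an ethyl group on the cyano carbon C4, and C4 is triply bonded to N9. The product is `[H]/[N:9]=[C:4](/CC)[N@@H+:6](C)[O-:7]`. Comparing the two sides, C4-N6 forms, N9-H7 forms and O7-H7 breaks. The bond C4-N9 drops to a double bond. In the product N6 carries a formal positive charge and O7 a formal negative one. The reacting atoms N6, C4, N9, H7 and O7 make up a ring of five atoms.

What would one expect from this alone? The forecaster reasoned that N9 would be a weak base until the attack on C4 had built negative charge on it. It reasoned that the proton should therefore move only behind the new carbon-nitrogen bond. The forecaster expected the nitrile to need much bond formation before N9 could take up H7, so the transition state should come late. The forecaster pictured two phases through a single transition state, in which the heavy-atom bond would come and then the proton would complete its transfer. The forecaster thought that the five-atom ring would keep the hydrogen off a straight line between oxygen and nitrogen, and it expected a high price for that in the barrier.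

Before any of this can be tested, two conventions have to be known. On energies: unless something else is named, an energy here is an electronic energy at B3LYP-D3(BJ)/def2-SVP in the gas phase, and a barrier is counted from the complex of the two partners. On the bonds: the charges are IAO charges and the bond orders are of Wiberg's kind, in the IAO basis.

Where do the atoms stand near the reactant end, and what has been paid there? The thing to look at is the distance from N6 to C4 beside the position of H7 between its two neighbours: 25% into the stretch of the path in which the bonds change, the electronic energy at B3LYP-D3(BJ)/def2-SVP in the gas phase stands at 7.8 kcal/mol above the complex of the two partners; C4-N6 is 2.27 Å long (bond order 0.14), N9-H7 is 1.73 Å long (0.12), O7-H7 is 0.99 Å long (0.74).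

Where on the way does the top come? The calculation finds that the transition state lies at 76% of the stretch of the path in which the bonds change. On its position: the blind forecast that the transition state would be late holds: judged by how far the bond changes have come, the transition state is late.

How high is that top? The calculation gives a barrier of 20.5 kcal/mol in electronic energy above the complex of the two partners at B3LYP-D3(BJ)/def2-SVP in the gas phase. A second level on the same geometries gives a barrier of 25.6 kcal/mol in electronic energy above the complex of the two partners at ωB97M-V/def2-TZVP//B3LYP-D3(BJ)/def2-SVP in the gas phase. On the height: the blind forecast of 38.0 kcal/mol for the barrier in electronic energy above the complex of the two partners at B3LYP-D3(BJ)/def2-SVP in the gas phase came out 17.5 kcal/mol too high.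

Next comes the question of sequence. For the two bonds to the hydrogen, the calculation finds that along the path N9-H7 and O7-H7 change together. On the heavy-atom bond against the proton: the blind forecast that C4-N6 would change before N9-H7 along the path stays open: the calculation does not settle it.

How many stages does the path show? On this count, the forecast that the path would run in two stages does not hold: the path runs in one stage.

What remains to be checked is the product end, where one looks at which neighbour now holds H7 and how close N6 has come to C4: 97% into the stretch of the path in which the bonds change, the electronic energy at B3LYP-D3(BJ)/def2-SVP in the gas phase stands at 17.5 kcal/mol above the complex of the two partners; C4-N6 is 1.65 Å long (bond order 0.72), N9-H7 is 1.08 Å long (0.74), O7-H7 is 1.67 Å long (0.15).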